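`COC(=O)C[C@:4]12O[C@H:8]([CH:3]=[CH:2]1)[C:1](C(F)(F)F)=[C:5]2C(F)(F)F>>COC(=O)C[c:4]1o[cH:8][c:1](C(F)(F)F)[c:5]1C(F)(F)F.[CH:2]#[CH:3]`

`FC(F)[C@@:4]12O[C@@H:8]([CH:3]=[CH:2]1)[C:1](C(F)(F)F)=[C:5]2C(F)(F)F>>FC(F)[c:4]1o[cH:8][c:1](C(F)(F)F)[c:5]1C(F)(F)F.[CH:2]#[CH:3]`

Read from left to right, both reactions drawn here are of one class: each is a retro-Diels-Alder loss of an alkyne from a 7-oxanorbornadiene to a furan.

The single change in constitution between the two structures is the group on C4: the (methoxycarbonyl)methyl member has a methylene there that links C4 to a methyl ester, and the difluoromethyl member has one carbon bearing two fluorines and a hydrogen. Everything else in the drawings is the same, except that the two bicyclic cores are drawn as mirror images, which does not affect the barriers. Each reactant is a bicycle with C4 and C8 as its bridgeheads, and C8 bears a hydrogen. Three bridges join these two carbons: a lone oxygen, the C3-C2 alkene and the C5-C1 alkene. C5 and C1 each bear a trifluoromethyl group, with C5 bonded to C4 and C1 bonded to C8.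

In both reactions two bonds break, C4-C2 and C8-C3, and no bond forms between atoms that were apart. That cuts the C3-C2 bridge out of the bicycle as acetylene, and C3-C2, drawn double in the reactant, is the triple bond of that small molecule. The oxygen bridge stays in place and becomes the ring oxygen of the furan. In the furan as usually drawn, C4-C5 and C1-C8 rise to double bonds, and C5-C1 drops to a single bond. The varied group therefore sits directly on an atom of a breaking bond, and it stays on C4 of the furan, next to the trifluoromethyl group on C5.

No lower barrier is named where the two lie within 1.0 kcal/mol; the numbers compared are barriers at B3LYP-D3(BJ)/def2-SVP in the gas phase; a barrier means, for both members, the height above the reactant at its lowest located minimum; both kinds of energy rest on the geometries computed at B3LYP-D3(BJ)/def2-SVP, and the harmonic frequencies are computed there too; 298.15 K and 1 atm, ideal gas, are the conditions of the free energies.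

In electronic energy the calculation gives 36.2 kcal/mol for the (methoxycarbonyl)methyl member and 37.0 kcal/mol for the difluoromethyl member: 0.8 kcal/mol apart, and so too close to call.

The barriers in free energy are 31.5 kcal/mol for the (methoxycarbonyl)methyl member and 33.4 kcal/mol for the difluoromethyl member; the (methoxycarbonyl)methyl member's is the lower by 1.9 kcal/mol.

Between electronic energy and free energy the two barriers move by -4.7 kcal/mol (the (methoxycarbonyl)methyl member) and -3.6 kcal/mol (the difluoromethyl member); the gap between the two, counted as the difluoromethyl member's barrier less the (methoxycarbonyl)methyl member's, changes from +0.8 kcal/mol to +1.9 kcal/mol, by 1.1 kcal/mol.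

Across 202 counted pairs of 157 reactions in this class, barriers move by 3.7 kcal/mol in the median, gaps by 0.2 kcal/mol, each taken without its sign; in eight of ten pairs the gap moves by 0.5 kcal/mol at most; among the 95 pairs with a called gap in electronic energy the order is the same in free energy for 82, the other way round for none and too close to call for 13; the count takes in this pair too.

As for a further pair of this class, the gap in free energy is usually found within 0.5 kcal/mol of the gap in electronic energy; a barrier by itself moves by 3.7 kcal/mol in the median, at least twice as far as a gap (0.2 kcal/mol); what is counted is what the change of the kind of energy does to a pair's gap, not the error of the harmonic treatment.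

Worked on this pair: a move of 1.1 kcal/mol, beyond the allowance of 0.5 kcal/mol; and an order that cannot be called in electronic energy is called in free energy: the lower barrier is the (methoxycarbonyl)methyl member's.

How often such an estimate holds was counted on some computed cases of the class; for further cases it may hold less often.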